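Notes to self on one step, as drawn: `c12c(n(nc2OC)C)[n:7]cnc1NS(c1c(Cl)c(ccc1)Cl)(=O)=O.C[CH2:8][Br:9]>>c1nc(NS(=O)(=O)c2cccc(c2Cl)Cl)c2c(nn(c2[n+:7]1[CH2:8]C)C)OC.[Br-:9]`.

At first sight the forecaster reasoned that two neutral molecules would turn into an ion pair. It expected the growing charges to be costly with nothing around the molecules to ease them.

In kind, the step is a halide displacement at carbon by a pyridine-type ring nitrogen.

Reading the drawing: N7 is a ring nitrogen bearing no hydrogen. C8 is the methylene carbon of the bromoethane and holds Br9. N7-C8 forms and C8-Br9 breaks. The product carries its positive charge on N7, and bromide is the second product.

The forecaster thought the pyrimidine ring would weaken N7 as a nucleophile, because of its second ring nitrogen and the sulfonamide group with the dichlorophenyl ring. It reasoned that the fused pyrazole and the methoxy group would give some electron density back, though not enough to make up for this. The forecaster expected two methyl groups to get in the way of the approach to C8: the one on the pyrazole nitrogen and the one on the ethyl chain. It argued on the other side that the large substrate should help carry the developing charge and that the positive charge could spread over both rings. Bromide should be a good leaving group too. The forecaster guessed a barrier from that balance.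

For the geometry it pictured a late transition state. It expected C8-Br9 to be stretched a lot since bromide had to be released. It expected N7-C8 to be tight there and longer than in the product.

Energies and geometries were computed with OrbMol v2, a neural network potential. Gas-phase electronic energy is meant, measured from the isolated molecules, unless noted.

This step carries a 34.1 kcal/mol barrier. The blind guess of 29.0 kcal/mol for the barrier lies 5.1 kcal/mol under the calculated value. A single initial conformer underlies the barrier.

Now the bonds. GFN2-xTB supplied charges and Wiberg bond orders. The calculation assigns an N7-C8 bond order of 0.39 in the transition state and a C8-Br9 bond order of 0.49. The substrate has given up charge at the saddle point, and the bromoethane has taken up charge at the saddle point.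

Lengths next, for the carbon-bromine bond. The bromoethane has C8-Br9 of length 1.95 Å at the reactant end, and the saddle point has C8-Br9 at 2.57 Å in the transition structure. The guess of 2.55 Å for C8-Br9 is 0.02 Å shorter than the calculated value.

On the nitrogen side, the product has N7-C8 of length 1.49 Å at the product end of the path, and the saddle point has N7-C8 of length 1.91 Å at the saddle point. The forecast of 2.02 Å for N7-C8 is 0.11 Å longer than the calculated value. The potential stands in for ωB97M-V with def2-TZVPD.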